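`C1[CH:4]=[CH:6][CH:9]=[CH:8]1.CC[C:5](C(=O)OC)=[CH2:3]`

The ring I look at has six atoms, C4, C6, C9, C8, C5 and C3, and it comes from this reaction: `C1[CH:4]=[CH:6][CH:9]=[CH:8]1.CC[C:5](C(=O)OC)=[CH2:3]>>CC[C@@:5]1(C(=O)OC)[C@H:8]2C[C@H:4]([CH:6]=[CH:9]2)[CH2:3]1`. As drawn, from left to right, this step is a Diels-Alder reaction. Partner A is `[CH:6]1=[CH:4]C[CH:8]=[CH:9]1`, which bears C4, C6, C8 and C9, and partner B is `[CH2:3]=[C:5](CC)C(=O)OC`, which bears C3 and C5.

From the drawing, two new bonds form: C4-C3 and C8-C5. C3-C5 drops to a single bond, C4-C6 and C9-C8 each drop to a single bond, and C6-C9 rises to a double bond. C3 is a plain methylene end. C5 carries an ethyl group and the methoxycarbonyl group, so C8-C5 closes onto a carbon holding two groups, while C4-C3 closes onto the methylene end. C4 and C8 are ring carbons with one hydrogen each, tied to each other through the ring's methylene carbon.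

That leaves some practical questions. Which of the two new bonds has come further at the transition state? Where does that point lie between starting materials and product? Which partner hands over electrons, what does each pay to bend into shape, how high is the climb, and where does the step end?

The transition state here is endo, with the ester carbonyl group s-cis to the reacting C3-C5 double bond. Its optimised structure has lengths of 2.06 Å for C4-C3 and 2.45 Å for C8-C5 at the transition state. The product end of the path has C4-C3 at 1.56 Å at the product end of the path and C8-C5 at 1.58 Å.

The bond orders are of Wiberg's kind, in the IAO basis and the charges are IAO charges, at B3LYP-D3(BJ)/def2-SVP. In those terms the transition state carries a C4-C3 bond order of 0.47 at the transition state and a C8-C5 bond order of 0.26. C4-C3 has made 48% of its change in bond order, and C8-C5 has made 27% of its change in bond order. At the transition state, C4-C3 is further along than C8-C5. The calculation reports a synchronicity of 0.72 at the transition state, and the path has a single stage. For the old bonds of the ring, the same structure has a C6-C9 bond order of 1.41 at the transition state, a C4-C6 bond order of 1.38 and a C9-C8 bond order of 1.48. The two forming bonds have made 38% of their change in bond order on average, and the transition state is early.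

One note before the energies: the setting, unless another is named: electronic energy, ωB97M-V/def2-TZVP//B3LYP-D3(BJ)/def2-SVP, the gas phase, with a barrier measured from the separated molecules.

Which partner hands over electrons? Of the two pairings of frontier orbitals, the gap from the HOMO of partner A to the LUMO of partner B at B3LYP-D3(BJ)/def2-SVP, 4.8 eV, is smaller than the gap from the HOMO of partner B to the LUMO of partner A at B3LYP-D3(BJ)/def2-SVP, 6.8 eV. In the calculation, partner A has given up 0.12 e of charge at the transition state.

Bending each partner into shape has its price: the electronic distortion energy of partner A at B3LYP-D3(BJ)/def2-SVP in the gas phase, 17.1 kcal/mol, is larger than that of partner B, 11.3 kcal/mol. The contact of the bent partners brings an electronic interaction energy of -19.7 kcal/mol between the two distorted partners at the transition state at B3LYP-D3(BJ)/def2-SVP in the gas phase.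

For the whole step the calculation gives a barrier that comes to 14.6 kcal/mol in electronic energy above the separated molecules at ωB97M-V/def2-TZVP//B3LYP-D3(BJ)/def2-SVP in the gas phase. Past the saddle point the step ends in the product, with a reaction energy of -29.2 kcal/mol in electronic energy between the separate, relaxed molecules of the two sides at ωB97M-V/def2-TZVP//B3LYP-D3(BJ)/def2-SVP in the gas phase.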